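A: In `C1CN(CCN1C(OCC)=O)C(=O)N(C[CH:8]=[CH2:4])c1[c:5]cccc1SC>>C1N(CCN(C1)C(N1c2[c:5](cccc2SC)[C@@H:8]([CH2:4])C1)=O)C(OCC)=O`, C5 is the radical carbon of the benzene ring, next to the ring carbon that carries the urea nitrogen. The other neighbour of that ring carbon bears the methylthio group. The same nitrogen carries the allyl group, with C8 as its internal alkene carbon and C4 as its terminal one.

B: Which bonds change?

A: C8-C5 forms, and C4-C8 drops to a single bond. As drawn, the step is an attack of an aryl radical on an allyl group that makes a five-membered ring.

B: What would one expect from the structures?

A: The forecaster reasoned that the new carbon-carbon bond would be much stronger than the lost pi bond. It expected a strongly exothermic step with an early transition state, and it thought the forming bond should be long there.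

B: And the cost of getting there?

A: The forecaster judged that the in-plane radical orbital would carry little electronic penalty. It expected the main cost to lie in swinging the allyl arm over the ring edge.

B: What does the transition state look like?

A: The optimised structure has C8-C5 of length 2.28 Å in the transition state, beside C4-C8 measuring 1.35 Å in the transition structure. The forecast of 2.32 Å for C8-C5 lay 0.04 Å too long.

B: And the two sides of the step?

A: The reactant has a C4-C8 distance of 1.32 Å at the start of the path. The product has a C8-C5 distance of 1.52 Å at the product end, beside C4-C8 at 1.48 Å at the path's end.

B: What is the barrier?

A: Behind both geometries and energies stands OrbMol v2 (a neural network potential). Counting starts at the minimum at the start of the path, in gas-phase electronic energy. For this step the calculation yields a 3.4 kcal/mol barrier. The blind guess of 5.5 kcal/mol for the barrier ended up 2.1 kcal/mol too high. The path was followed from a single initial conformer.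

B: And the energy balance of the step?

A: It comes to a reaction energy of -32.6 kcal/mol from the first minimum to the last. The potential was trained to match ωB97M-V in def2-TZVPD.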